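`Br[C:5]1=[CH:4][CH:8]=[CH:7][C@@H:1]1[SiH3:9]`

At the reactant end of the path the silyl group stands on C1 of a five-membered ring, and the whole step as drawn is `Br[C:5]1=[CH:4][CH:8]=[CH:7][C@@H:1]1[SiH3:9]>>Br[C:5]1=[CH:1][C@@H:7]([SiH3:9])[CH:8]=[CH:4]1`. The ring is built from C1, C5, C4, C8 and C7, in that sequence. On the left side C1 is the one ring carbon with four single bonds: it is joined to C5, C7, a hydrogen and Si9, the silicon of the silyl group. C5 bears the bromine. C4, C7 and C8 each bear one hydrogen. The two double bonds of the ring lie between C4 and C5 and between C7 and C8.

The step drawn here, read from left to right, is a [1,5]-sigmatropic shift of a silyl group around a cyclopentadiene ring.

Comparing the two sides shows what has to change. Si9-C7 forms and Si9-C1 breaks. C1-C5 rises to a double bond, and C8-C4 rises to a double bond. C7-C8 drops to a single bond, and C4-C5 drops to a single bond. The ring itself stays whole, with five members and two double bonds on either side. C1 and C7 are bonded to each other in both structures, so the silicon moves between adjacent ring atoms. The bromine stays on C5. On the right side C7 is the ring carbon with four single bonds, and C5 is not its neighbour.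

The drawing leaves several matters open. How high is the climb between the two ends? Where along the stretch of bond change does the transition state lie? Do Si9-C7 and Si9-C1 change together or one after the other? How many stages does the path have? And how do the two ends compare in energy?

Two conventions apply from here on. Unless something else is named, an energy here is an electronic energy at B3LYP-D3(BJ)/def2-SVP in the gas phase, and a barrier is counted from the minimum at the reactant end of the path. Charges are IAO charges and bond orders are Wiberg bond orders in the IAO basis.

The atoms to watch are Si9 and the two ring carbons C1 and C7, and the quantities to read are the distances from silicon to each carbon and the bond orders that go with them. In the calculation, at 25% of the stretch of the path in which the bonds change the electronic energy at B3LYP-D3(BJ)/def2-SVP in the gas phase is 9.9 kcal/mol above the minimum at the reactant end of the path, with Si9-C7 at 2.36 Å (bond order 0.16), Si9-C1 at 2.00 Å (0.69).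

The next place to look at is the top of the climb. The transition state comes at 44% of the stretch of the path in which the bonds change, and judged by how far the bond changes have come, the transition state is central. The saddle point carries a barrier in electronic energy above the minimum at the reactant end of the path at B3LYP-D3(BJ)/def2-SVP in the gas phase that comes to 15.0 kcal/mol. Beside it stands a barrier in electronic energy above the minimum at the reactant end of the path at ωB97M-V/def2-TZVP//B3LYP-D3(BJ)/def2-SVP in the gas phase that comes to 13.2 kcal/mol.

What of the two bonds to silicon, the one being made and the one being given up? Si9-C7 is half changed at 43% of the stretch of the path in which the bonds change, and Si9-C1 is half changed at 44% of that stretch. And the shape of the profile as a whole? The path has a single stage.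

Beyond the transition state the same two bonds are the ones to read again, now with the silicon on its way to C7. On the computed path, at 99% of the stretch of the path in which the bonds change the electronic energy at B3LYP-D3(BJ)/def2-SVP in the gas phase is 3.4 kcal/mol above the minimum at the reactant end of the path, with Si9-C7 at 1.94 Å (bond order 0.77), Si9-C1 at 2.59 Å (0.06). At 99% of that stretch the path is not yet at its end: the energy there lies 2.9 kcal/mol above the minimum at the product end of the path. The calculation gives a reaction energy in electronic energy between the minima at the two ends of the path at B3LYP-D3(BJ)/def2-SVP in the gas phase that comes to 0.5 kcal/mol.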